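`Clc1ccc(-c2c[c:4]([C@@H:3]3[N:2]([CH2:1]c4ccccc4)[CH2:8][CH2:6][CH2:7][CH2:5]3)[nH]n2)cc1`

A: Start with the ring C3-C5-C7-C6-C8-N2, a saturated ring of carbons closed by the nitrogen N2. Here it is inside the whole molecule: `Clc1ccc(-c2c[c:4]([C@@H:3]3[N:2]([CH2:1]c4ccccc4)[CH2:8][CH2:6][CH2:7][CH2:5]3)[nH]n2)cc1`.

B: I read N2 as a tertiary amine with three carbon neighbours: C1, C3 and C8. C1 is the methylene of a benzyl group, and its phenyl ring lies outside the moving part.

A: Geometries and energies were computed with OrbMol v2, a neural network potential.

B: C3 is a stereocentre bonded to N2, and it carries C4, a carbon of a pyrazole ring. Next to C4 in that ring sits a nitrogen bearing hydrogen, and the far side of the pyrazole holds a chlorophenyl group.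

A: The methylene carbons C5, C7, C6 and C8 carry hydrogens alone, and the substituents ride on the bonded pair C3 and N2. When the ring folds, the benzyl and pyrazole groups travel with those atoms.

B: Then name the motion.

A: What happens here is a piperidine ring leaving its chair.

B: Which way do the groups on C3 and N2 point at the start?

A: The chair is the one in which C4 on C3 is equatorial and C1 on N2 is axial. The path starts from this chair, which need not be the lower one.

B: And what shape does the ring reach at the end?

A: The two minima are a chair and a twist-boat.

B: How far does the ring pucker along the way?

A: At the top of the barrier the ring's puckering amplitude comes to 0.56 Å; it is 0.56 Å in the chair and 0.76 Å in the twist-boat.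

B: Does N2 change its shape under the benzyl group?

A: In the chair the sum of the three bond angles at N2 is about 335°, at the top of the barrier 335°, in the twist-boat about 340°.

B: What does the whole fold cost in energy?

A: The measure is electronic energy in the gas phase, the zero the starting form.

B: From there the ring makes a climb of 9.5 kcal/mol to the saddle point.

A: Only one starting conformer was followed.

B: Where does the path finish on that scale?

A: The end lies 5.7 kcal/mol above the start. The ring also has a return barrier of 3.8 kcal/mol.

B: The potential was fitted to reproduce ωB97M-V/def2-TZVPD.

A: Our walk ends at the twist-boat.

B: Other ways out of this chair, and the other chair, were not computed.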